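Six atoms make up the ring in which the bonds change, and the labels in `CC(=O)[C:3]([CH:9]=[CH2:2])=[CH2:5].c1cc(C[CH:6]=[O:4])co1>>CC(=O)[C:3]1=[CH:9][CH2:2][C@H:6](Cc2ccoc2)[O:4][CH2:5]1` name them: C2, C9, C3, C5, O4 and C6. Two bonds form across that ring, C2-C6 and C5-O4. C6-O4 drops to a single bond, as do C3-C5 and C2-C9, while C9-C3 rises to a double bond. The transition state located for this step is exo.

The step drawn here, read from left to right, is a hetero-Diels-Alder reaction of a diene with a heterodienophile.

A sceptic has questions before accepting any figure. The step passes one saddle point, but does that give it one barrier? From what zero is the height counted? Which kind of energy is meant, and how far does the figure move when the kind changes? Where does the path end? None of these can be answered until the terms are fixed.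

Unless something else is named, barriers are counted from the separated molecules and given in electronic energy, in the gas phase, at ωB97M-V/def2-TZVP//B3LYP-D3(BJ)/def2-SVP.

On those terms, the climb comes out as a 19.7 kcal/mol barrier at ωB97M-V/def2-TZVP//B3LYP-D3(BJ)/def2-SVP in the gas phase, in electronic energy, above the separated molecules. What happens once the vibrations at their zero point are counted? The figure then stands at a 21.9 kcal/mol barrier at ωB97M-V/def2-TZVP//B3LYP-D3(BJ)/def2-SVP in the gas phase, in electronic energy with zero-point energy, above the separated molecules. As a shift, going from electronic energy to electronic energy with zero-point energy at B3LYP-D3(BJ)/def2-SVP in the gas phase raises the barrier, counted from the separated molecules, by 2.2 kcal/mol.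

The next kind needs a definition. The enthalpy of activation is the difference in heat content at constant pressure between the saddle point and the starting molecules.

The climb in this kind of energy is a 20.9 kcal/mol barrier at ωB97M-V/def2-TZVP//B3LYP-D3(BJ)/def2-SVP in the gas phase, in enthalpy, above the separated molecules. Seen as a shift, going from electronic energy to enthalpy at B3LYP-D3(BJ)/def2-SVP in the gas phase raises the barrier, counted from the separated molecules, by 1.2 kcal/mol.

What does free energy make of the same saddle point? Two further choices have to be named here, the treatment of the low modes and the standard state. The harmonic treatment comes first, and it gives a 35.4 kcal/mol barrier at ωB97M-V/def2-TZVP//B3LYP-D3(BJ)/def2-SVP in the gas phase, in free energy (harmonic, 1 atm), above the separated molecules. Going from electronic energy to free energy (harmonic, 1 atm) at B3LYP-D3(BJ)/def2-SVP in the gas phase raises the barrier, counted from the separated molecules, by 15.7 kcal/mol.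

What if the low modes are handled differently? The calculation then has a 36.3 kcal/mol barrier at ωB97M-V/def2-TZVP//B3LYP-D3(BJ)/def2-SVP in the gas phase, in free energy (low modes after Grimme, 1 atm), above the separated molecules. And what does the standard state contribute? The harmonic modes give a 33.6 kcal/mol barrier at ωB97M-V/def2-TZVP//B3LYP-D3(BJ)/def2-SVP in the gas phase, in free energy (harmonic, 1 M), above the separated molecules. With the low modes after Grimme, the figure is a 34.4 kcal/mol barrier at ωB97M-V/def2-TZVP//B3LYP-D3(BJ)/def2-SVP in the gas phase, in free energy (low modes after Grimme, 1 M), above the separated molecules.

One question remains: where does the step lead, once C2-C6 and C5-O4 stand in the closed ring?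

The step shows a -20.8 kcal/mol reaction energy at B3LYP-D3(BJ)/def2-SVP in the gas phase, in electronic energy, between the minima at the two ends of the path. The calculation also gives a -22.7 kcal/mol reaction energy at ωB97M-V/def2-TZVP//B3LYP-D3(BJ)/def2-SVP in the gas phase, in electronic energy, between the minima at the two ends of the path.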